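`Br/[CH:8]=[CH:3]/[CH2:2][B:5]1OCCO1`

The bonds that have to be made and broken both run to boron, B5, in this reaction: `Br/[CH:8]=[CH:3]/[CH2:2][B:5]1OCCO1>>Br[C@@H:8]([CH:3]=[CH2:2])[B:5]1OCCO1`. The step drawn here, read from left to right, is a 1,3-borotropic shift of an allylboron compound.

What is the reactant? It holds an open chain of three carbons, C8, C3 and C2, with a double bond between C8 and C3. C8 bears bromine and one hydrogen, C3 bears one hydrogen, and C2 bears two hydrogens and B5. Across the double bond, the bromine on C8 and the C2 on C3 stand trans as drawn.

What sits on the boron beyond the chain? B5 carries two oxygen atoms besides C2. These oxygens belong to a ring closed by two methylene carbons, five-membered as drawn, and that ring stands unchanged on both sides of the arrow. B5 has three bonds in each structure, and neither structure carries a formal charge.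

Which bonds change? B5-C8 forms and B5-C2 breaks. C2-C3 rises to a double bond, and C3-C8 drops to a single bond. The bromine stays on C8. The arrow adds and removes no atom: the two structures are isomers.

What is new in the product? C8 now bears bromine, hydrogen, B5 and C3, and it is drawn as a stereocentre of one defined configuration. C3 and C2 make up a terminal vinyl group, in which C2 is a methylene end.

Both barriers are electronic energies in the gas phase, counted from the reactant at its lowest located minimum, on geometries from B3LYP-D3(BJ)/def2-SVP. This step's barrier reads 46.8 kcal/mol at B3LYP/def2-SVP and 44.9 kcal/mol at B3LYP-D3(BJ)/def2-SVP, a move by -1.9 kcal/mol. Among the 131 steps of its class computed alike the median move is -2.2 kcal/mol; between -3.0 kcal/mol and -1.4 kcal/mol lie eight of ten: this step lies inside that span. For a next step of this class computed alike: add the class's median to the barrier at B3LYP/def2-SVP and allow for 0.8 kcal/mol: in eight of ten or more of these steps the sum lay that near the barrier at B3LYP-D3(BJ)/def2-SVP. This step's own sum, 44.6 kcal/mol, misses its barrier at B3LYP-D3(BJ)/def2-SVP by 0.3 kcal/mol: within the allowance; with nothing added the two barriers lie 1.9 kcal/mol apart; this step is itself among the 131 steps counted.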